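The forecaster reasoned that the group on the move would be a methyl carbon and not a hydrogen. Let us draw what it was looking at. On the board, partner A is `C[C:3]([CH3:2])(O)[OH:7]`, which bears C2, C3, H7 and O7, and partner B is `[CH2:1]=[O:5]`, which bears C1 and O5. C2 sits on C3 at the start and on C1 at the end, so C2-C3 breaks and C1-C2 forms in the same step. H7 passes from O7 to O5, so H7-O7 breaks and O5-H7 forms. C3-O7 rises to a double bond and C1-O5 drops to a single bond. Counting around the board, we find that the reacting atoms form a ring of six atoms.

Now let us follow the forecaster's line of thought. It reasoned that the methyl group would have to bridge C1 and C3 with both partial bonds long and weak. It judged that this passage would be costly. It expected the hydrogen moving between the two oxygens to add to that cost. It thought that the hydroxyl groups on C3 would give no particular acceleration beyond the carbonyl starting to form there. The forecaster concluded that the barrier would carry all of this cost.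

For the geometry, the forecaster assumed that a methyl transfer between two carbons would be close to symmetric. It expected both carbon-carbon distances to be stretched. It expected C2-C3 to be somewhat shorter than C1-C2. It reasoned that C3 would hold the methyl longer because C3 would be the better stabilized and more substituted partner. The forecaster concluded that this rough balance of making and breaking would give a central transition state.

We leave the forecast there and turn to the optimised structure, taking the carbon-carbon bonds one at a time. The new bond in the product has C1-C2 measuring 1.53 Å at the product end of the path. The saddle point has C1-C2 measuring 2.23 Å at the transition state. The forecast of 2.15 Å for C1-C2 was 0.08 Å too short, which counts as a hit. Going back to the start of the path, we find C2-C3 measuring 1.53 Å at the reactant end of the path. The saddle point has C2-C3 measuring 2.21 Å at the transition state. For the breaking bond, the forecast of 2.10 Å for C2-C3 was 0.11 Å too short, which counts as a hit. H7 stands between its two oxygens, with H7-O7 measuring 1.13 Å and O5-H7 measuring 1.27 Å.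

Lengths alone leave open how far each bond has come, so we need a convention for that: charges are IAO charges and bond orders are Wiberg bond orders in the IAO basis, at B3LYP-D3(BJ)/def2-SVP. Of the two forming bonds, the bond order of C1-C2 at the transition state, 0.40, and that of O5-H7, 0.36, are about the same. Of the two breaking ones, the bond order of H7-O7 at the transition state, 0.50, is larger than that of C2-C3, 0.41. Let us write the progress beside each bond. C1-C2 has covered 39% of the way to its product bond order at the transition state, and O5-H7 has covered 39% of the way to its product bond order. H7-O7 has covered 40% of the way to its product bond order, and C1-C2, O5-H7 and H7-O7 are about equally far along at the transition state. C2-C3 has covered 59% of the way to its product bond order at the transition state, and at the transition state, C2-C3 is further along than H7-O7. On average the four forming and breaking bonds stand at 44% of their change in bond order at the transition state, with a synchronicity of 0.89 at the transition state. The blind forecast that the transition state would be central holds: this is a central transition state.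

What about the electrons? As for charge, partner A has given up 0.10 e of charge at the transition state, and partner B has taken up 0.10 e of charge at the transition state. On the migrating carbon we have a charge of -0.42 e on C2 at the reactant end of the path and a charge of -0.58 e on C2 at the transition state. Which pair of frontier orbitals stands closer? The gap from the HOMO of partner A to the LUMO of partner B at B3LYP-D3(BJ)/def2-SVP, 6.0 eV, is smaller than the gap from the HOMO of partner B to the LUMO of partner A at B3LYP-D3(BJ)/def2-SVP, 8.3 eV.

That brings us to the energies. Barriers are counted from the complex of the two partners; unless something else is named they are given in electronic energy, in the gas phase, at ωB97M-V/def2-TZVP//B3LYP-D3(BJ)/def2-SVP. For the step as a whole, the calculation has a -16.3 kcal/mol reaction energy in electronic energy between the minima at the two ends of the path at ωB97M-V/def2-TZVP//B3LYP-D3(BJ)/def2-SVP in the gas phase. Next we look at distortion and interaction. The electronic distortion energy of partner A at B3LYP-D3(BJ)/def2-SVP in the gas phase, 79.0 kcal/mol, is larger than that of partner B, 8.0 kcal/mol. The 79.0 kcal/mol of electronic energy to distort partner A, the 8.0 kcal/mol of electronic energy to distort partner B and the electronic interaction energy of -35.1 kcal/mol between them add up to the barrier of 51.9 kcal/mol in electronic energy above the separated molecules at B3LYP-D3(BJ)/def2-SVP in the gas phase. Last on our board comes the height of the step itself. The calculation gives a barrier of 66.5 kcal/mol in electronic energy above the complex of the two partners at ωB97M-V/def2-TZVP//B3LYP-D3(BJ)/def2-SVP in the gas phase. The blind forecast of 58.0 kcal/mol for the barrier in electronic energy above the complex of the two partners at ωB97M-V/def2-TZVP//B3LYP-D3(BJ)/def2-SVP in the gas phase was 8.5 kcal/mol too low.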